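Student: In `C(C(Nc1cc(-c2ccccc2)c[c:7]c1OC[CH:9]=[CH2:4])=O)CC1CCCC1>>C(CC(=O)Nc1cc(-c2ccccc2)c[c:7]2[C@@H:9](COc21)[CH2:4])C1CCCC1`, which bonds change, and how high is the barrier for this step?

Tutor: Take the bonds from the drawing. C9-C7 has to form: C7 is the bare ring carbon of the reactant, and C9 is the inner carbon of the allyl group. Nothing has to break as drawn. C4-C9 becomes single, and C4, the terminal methylene, carries the unpaired electron in the product. The step is an attack of an aryl radical on an allyl group that closes a five-membered ring.

Now look at what sits around the reacting atoms. On one side of C7 stands a ring carbon bearing hydrogen, and on the other the ring carbon that holds the ether oxygen. That oxygen reaches C9 through one methylene group. The phenyl group stands two ring atoms along from C7, and the amide nitrogen stands on the ring next to the oxygen-bearing carbon.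

How far apart are C9 and C7 at the saddle point? How long is C4-C9 there? Take the double bond of the reactant for comparison: the optimised structure shows C4-C9 at 1.32 Å in the path's first minimum. The calculation then has C9-C7 measuring 2.30 Å at the transition state, beside C4-C9 measuring 1.35 Å at the saddle point. The closed ring has a C9-C7 distance of 1.52 Å at the product end, beside C4-C9 at 1.48 Å at the product end of the path.

How high is the barrier, and where does the step finish? OrbMol v2 (a neural network potential) yielded both geometries and energies. Turning to the energies, the measure is gas-phase electronic energy, from the minimum at the start of the path. The closure has a barrier of 3.6 kcal/mol. It comes with a reaction energy that comes to -32.5 kcal/mol between the path's two minima. The path was traced from a single initial conformer. The potential approximates ωB97M-V in def2-TZVPD.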